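Which groups sit on the four ring carbons of `N#C[C@@H:1]1[C:9](=O)[CH:7]=[C:2]1c1ccoc1`? The ring runs through C1, C9, C7 and C2. C1 bears a cyano group and one hydrogen, and it is a stereocentre as drawn. C9 is a carbonyl carbon, doubly bonded to its oxygen. C7 bears one hydrogen and shares the ring double bond with C2. C2 bears a furan ring, attached through a ring carbon that is not next to the furan oxygen.

What does the step do to these atoms? The reaction as drawn is `N#C[C@@H:1]1[C:9](=O)[CH:7]=[C:2]1c1ccoc1>>N#C/[CH:1]=[C:2](\c1ccoc1)[CH:7]=[C:9]=O`.

The step drawn here, read from left to right, is an electrocyclic ring opening of a cyclobutenone to a vinylketene.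

Which bond is lost? C9-C1 breaks: this is the ring bond between the carbonyl carbon and the carbon that bears the cyano group. No bond forms between atoms that were previously apart.

What becomes of the other three ring bonds? C9-C7 rises to a double bond. C2-C1 rises to a double bond. C7-C2 drops to a single bond.

What is new in the product `N#C/[CH:1]=[C:2](/[CH:7]=[C:9]=O)c1ccoc1`? The ring is gone, and the four carbons now form the open chain C1, C2, C7, C9. C9 has two double bonds, one to its oxygen and one to C7, and it bears no other group. C1 still bears the cyano group and one hydrogen but is no longer a stereocentre. C2 still bears the furan ring. As drawn, the cyano group and the furan ring lie on the same side of the double bond between C1 and C2.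

Barriers from the minimum at the reactant end of the path, in electronic energy, in the gas phase, on geometries optimised at B3LYP-D3(BJ)/def2-SVP.

This step's barrier reads 17.2 kcal/mol at B3LYP-D3(BJ)/def2-SVP and 16.0 kcal/mol at B3LYP-D3(BJ)/def2-TZVP, a move by -1.2 kcal/mol.

Its class, 91 steps computed alike, has a median of -1.4 kcal/mol for that change, with eight of ten from -1.9 kcal/mol to -1.1 kcal/mol: this step lies inside that span.

The barrier at B3LYP-D3(BJ)/def2-SVP with the class's median added came within 0.5 kcal/mol of the barrier at B3LYP-D3(BJ)/def2-TZVP in eight of ten or more of these steps: allow for as much on a next step of the class.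

Tried on this step: 15.8 kcal/mol expected, 16.0 kcal/mol found at B3LYP-D3(BJ)/def2-TZVP: off by 0.2 kcal/mol, inside the allowance.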